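`COC(=O)[C:8](/[CH:7]=[CH:3]/C1OCCO1)=[N+:6]=[N-:4]`

Notes to self on one step. What sits where, as drawn: C8 carries the diazo unit and a methyl ester group, attached through the ester's carbonyl carbon. The alkene next to it, C7 and C3, is drawn trans. C7 has one hydrogen and its two carbon neighbours. C3 has one hydrogen and a dioxolane ring, a saturated five-membered ring with two oxygens, joined through the carbon that stands between those two oxygens. The diazo unit runs from C8 to N6 to N4, with the formal plus on N6 and the formal minus on the end atom N4. The whole reaction as drawn: `COC(=O)[C:8](/[CH:7]=[CH:3]/C1OCCO1)=[N+:6]=[N-:4]>>COC(=O)[C:8]1=[CH:7][C@H:3](C2OCCO2)[N:4]=[N:6]1`. The step drawn here, read from left to right, is a 1,5-electrocyclisation of a vinyldiazo compound to a 3H-pyrazole.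

Now the atoms, one at a time. N4, N6, C8, C7 and C3 make an open string in the reactant, with N4 at one end of that string and C3 at the other. Joining those two ends is the whole event: C3-N4 forms, and it is the one new bond of the step. Every pair of atoms bonded in the reactant stays bonded in the product, so nothing comes apart. The ring drawn in the product has five atoms: C8, C7, C3, N4 and N6. Around that ring the drawn bonds shift. C3-C7 drops to a single bond. C7-C8 rises to a double bond, and C8-N6 drops to a single bond. C3 ends up as a saturated ring carbon with its hydrogen and the dioxolane ring, and it is drawn as a stereocentre with one configuration. C7 keeps its one hydrogen and now sits in the ring's carbon-carbon double bond. C8, the other atom of that double bond, is bonded to N6 in the ring. N4 and N6 stand doubly bonded on both sides of the arrow, and the product drawing carries formal charges on neither of them. The methyl ester group stays on C8 and the dioxolane ring stays on C3, each as drawn in the reactant.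

At B3LYP-D3(BJ)/def2-SVP in the gas phase: electronic energies, counted from the minimum at the reactant end of the path; a bond's progress is the share made of its change in Wiberg bond order between the path's two ends. This step's barrier is 29.8 kcal/mol and its reaction energy +1.5 kcal/mol. At the saddle point C3-N4 measures 2.16 Å (bond order 0.45). The forming bond has come 42% of its way at the saddle point; the 58 steps of its class computed alike show a median of 41%, eight of ten between 38% and 43%: this step lies at the upper edge of that span. These steps split at their median reaction energy, -2.4 kcal/mol: the half with the lower reaction energies has its saddle points at a median of 40%, the other half at 42%: in this class the bonds have come less far at the saddle points of the steps with the lower reaction energies; this step is of the half with the higher reaction energies. Beside two other classes computed alike, from the most downhill on, each with its median reaction energy and the median of how far the bonds have come at its saddle points: 120 steps of the kind an epoxidation of an alkene by a peracid (the Prilezhaev reaction): -52.6 kcal/mol, 28%; 53 steps of the kind a [2+2] cycloaddition of a ketene with an alkene to a cyclobutanone: -28.4 kcal/mol, 41%; this step's own class, 58 steps: -2.4 kcal/mol, 41%. This step's reaction energy is better taken from ωB97M-V/def2-TZVP, which on the same geometries gives -6.2 kcal/mol. In electronic energy the path therefore ends below its start, not above. At ωB97M-V/def2-TZVP the median reaction energy for this step's class would be about -9 kcal/mol in place of -2.4 kcal/mol.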